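Read from the drawing, the first member is `C[CH2:1][OH:6].COC[C:9](c1ccc(Br)cc1)=[O:2]>>C[CH:1]=[O:6].COC[C@H:9](c1ccc(Br)cc1)[OH:2]`. On one side stands ethanol, `C[CH2:1][OH:6]`, whose C1 bears a methyl group, the hydroxyl oxygen O6 and the hydrogen H1. On the other stands the ketone `COC[C:9](=[O:2])c1ccc(Br)cc1`, whose C9 bears the carbonyl oxygen O2, a methoxymethyl arm and a 4-bromophenyl ring. H1 passes from C1 to C9 while H6 passes from O6 to O2. H1-C9 and H6-O2 form, H1-C1 and O6-H6 break, C1-O6 rises to a double bond and C9-O2 drops to a single bond. The products are `C[CH:1]=[O:6]` and `COC[C@@H:9]([OH:2])c1ccc(Br)cc1`. The second member uses the ketone `COC[C:9](=[O:2])C(F)F`, with a difluoromethyl group in place of the ring. The group that varies thus sits directly on C9, an atom that gains a bond to the former H1. Ethanol and the methoxymethyl arm are common to both members.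

From the structures alone, the forecaster reasoned that the 4-bromophenyl ring would be conjugated with the carbonyl and would stabilise the ketone. That conjugation should vanish once C9 turned tetrahedral, so the aryl ketone should resist reduction. The forecaster argued that the two fluorines would draw electron density from C9 and make it more eager to accept the hydride. The difluoromethyl ketone was also expected to lie high in energy relative to its alcohol. The forecaster concluded that the difluoromethyl member would have the lower barrier and guessed a figure for the gap.

Unless something else is named, an energy here is an electronic energy at ωB97M-V/def2-TZVP on geometries from B3LYP-D3(BJ)/def2-SVP in the gas phase and a barrier is counted from the separated molecules. On the direction of the effect, the blind forecast that the difluoromethyl member would have the lower barrier holds: the barrier in electronic energy above the separated molecules at ωB97M-V/def2-TZVP//B3LYP-D3(BJ)/def2-SVP in the gas phase for the 4-bromophenyl member, 29.7 kcal/mol, is higher than that for the difluoromethyl member, 25.1 kcal/mol. In the calculation, the barrier in electronic energy above the separated molecules at ωB97M-V/def2-TZVP//B3LYP-D3(BJ)/def2-SVP in the gas phase of the difluoromethyl member lies 4.6 kcal/mol below that of the 4-bromophenyl member. The blind forecast of 5.0 kcal/mol for the gap by which the difluoromethyl member would lie below the other, both barriers taken in electronic energy above the separated molecules at ωB97M-V/def2-TZVP//B3LYP-D3(BJ)/def2-SVP in the gas phase, came out 0.4 kcal/mol too large, which counts as a hit.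

The discussion now turns to the two transition states. By bond order is meant the Wiberg bond order in the IAO basis, by charge the IAO charge, at B3LYP-D3(BJ)/def2-SVP. The varied group stands on C9, and the question then goes to H1-C9 and its partner H1-C1. At the transition state of the 4-bromophenyl member, H1-C1 and H1-C9 are about equally far along, and at the transition state of the difluoromethyl member, H1-C1 and H1-C9 are about equally far along. The other transfer is that of H6 between O6 and O2. At the transition state of the 4-bromophenyl member, H6-O2 and O6-H6 are about equally far along, and H6-O2 and O6-H6 are about equally far along at the transition state of the difluoromethyl member. Across the reacting atoms as a set, the two members are about the same in the mean share of their change in bond order that the four forming and breaking bonds have made, the charge on H1, the charge on C1, the charge on O6, the charge on H6, the charge on C9, the charge on O2 and the synchronicity, all at the transition state. Along the path, the transition state is central in both members.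

At the end of the path, the reaction energy in electronic energy between the separate, relaxed molecules of the two sides at ωB97M-V/def2-TZVP//B3LYP-D3(BJ)/def2-SVP in the gas phase for the difluoromethyl member, -7.3 kcal/mol, is lower than that for the 4-bromophenyl member, -0.3 kcal/mol. The pair of barriers also stands on the geometries' own level: the barrier in electronic energy above the separated molecules at B3LYP-D3(BJ)/def2-SVP in the gas phase for the 4-bromophenyl member, 21.6 kcal/mol, is higher than that for the difluoromethyl member, 15.4 kcal/mol.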